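At the reactant end of the path, before any bond has started to change, two separate molecules are present. The reaction as drawn is `[CH:8]#[N+:6][NH-:4].CC(=O)O[CH:3]=[CH2:2]>>CC(=O)O[C@@H:3]1[NH:4][N:6]=[CH:8][CH2:2]1`. As drawn, from left to right, this step is a 1,3-dipolar cycloaddition of a nitrile imine to an alkene.

One molecule, `[CH:8]#[N+:6][NH-:4]`, is a chain of three heavy atoms. C8 is a terminal carbon that carries one hydrogen and is joined to N6 by a triple bond. N6 bears a formal positive charge and is joined in turn to N4. N4 bears a formal negative charge and one hydrogen. Each end of this chain therefore carries a hydrogen and no other substituent. The other molecule, `CC(=O)O[CH:3]=[CH2:2]`, is vinyl acetate. Its carbon-carbon double bond joins C2 and C3. C2 is a methylene end with two hydrogens and no other group. C3 carries one hydrogen and the oxygen of the acetate ester group, and this ester oxygen is the one substituent on the alkene.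

Reading across the arrow, C8-C2 is a new bond, and it joins the carbon end of the chain to the methylene end of the alkene. N4-C3 is the other new bond, and it joins the nitrogen end of the chain to the carbon that bears the ester oxygen. C2-C3 drops to a single bond, and C8-N6 drops to a double bond. The drawn structures lose no atom. The hydrogens on C8 and N4 stay in place, and the acetate ester group stays on C3.

The product, `CC(=O)O[C@@H:3]1[NH:4][N:6]=[CH:8][CH2:2]1`, is a neutral ring of five atoms, which run in the order C3, N4, N6, C8, C2. Its formal charges are gone. N4 now carries its hydrogen between C3 and N6, C8 is joined to N6 by a double bond, and C2 is a ring methylene between C8 and C3. C3 bears four different groups and is drawn as one configuration. Between these two ends the path crosses a saddle point, where the reacting atoms form a ring of five atoms.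

At B3LYP-D3(BJ)/def2-SVP in the gas phase: electronic energies, counted from the complex of the two partners; a bond's progress is the share made of its change in Wiberg bond order between the path's two ends. The step has a barrier of 12.0 kcal/mol and a reaction energy of -60.4 kcal/mol. At the saddle point C8-C2 measures 2.28 Å (bond order 0.28) and N4-C3 measures 2.45 Å (bond order 0.20). There the two forming bonds have come 23% of their way on the mean; in its class, 273 steps computed alike, the median is 23% and eight of ten lie between 19% and 26%: this step lies inside that span. Up to a reaction energy of -56.0 kcal/mol, their median, these steps make up the more downhill half, with saddle points at a median of 22%; the other half at 25%: in this class the bonds have come less far at the saddle points of the more downhill steps; this step is of the more downhill half. Three classes computed alike, in the order of their median reaction energies, each with that median and with the median of how far the bonds have come at its saddle points: this step's class, 273 steps: -56.0 kcal/mol, 23%; a ring closure of an alpha-diazoimine to a 1,2,3-triazole, 54 steps: -22.4 kcal/mol, 20%; a Chugaev elimination, 42 steps: +2.6 kcal/mol, 45%. On a next step of this step's class allow for 4 points to either side of the class's median: eight of ten or more of its steps lie within that; less far the more downhill that next step is.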